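`COC(=O)[C:7](S(C)(=O)=O)=[N+:2]=[N-:8].CO[C:6]#[CH:3]`

The ring of atoms in which the bonds change runs C7, N2, N8, C6, C3 and back to C7, and the reaction as drawn puts each of these atoms in its place: `COC(=O)[C:7](S(C)(=O)=O)=[N+:2]=[N-:8].CO[C:6]#[CH:3]>>COC(=O)[C@:7]1(S(C)(=O)=O)[N:2]=[N:8][C:6](OC)=[CH:3]1`.

The step drawn here, read from left to right, is a 1,3-dipolar cycloaddition of a diazo compound to an alkyne.

At the saddle point these reacting atoms form a ring of five atoms, three from one partner and two from the other. The diazo compound `COC(=O)[C:7](S(C)(=O)=O)=[N+:2]=[N-:8]` supplies C7, N2 and N8: C7 is its carbon, N2 the central nitrogen with the formal positive charge, and N8 the terminal nitrogen with the formal negative charge. The alkyne `CO[C:6]#[CH:3]` supplies C6 and C3, the two carbons of its triple bond.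

The reacting atoms differ in what they bear. C7 carries two groups besides the diazo unit: a methyl ester, attached through its carbonyl carbon, and a methylsulfonyl group, attached through sulfur. It carries no hydrogen. N2 and N8 bear no substituent. The two alkyne carbons are unlike each other: C6 bears a methoxy group, attached through oxygen, and C3 bears a hydrogen atom.

Two new bonds are drawn between the partners. C7-C3 forms, joining the doubly substituted carbon of the diazo compound to the hydrogen-bearing carbon of the alkyne. N8-C6 forms, joining the terminal nitrogen to the methoxy-bearing carbon. No bond breaks in the drawing. C7-N2 drops to a single bond. C3-C6 passes from the triple bond of the alkyne to a double bond in the product. Between N2 and N8 the drawing has a double bond on both sides of the arrow, and the formal charges of the diazo unit are absent from the product.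

The product `COC(=O)[C@:7]1(S(C)(=O)=O)[N:2]=[N:8][C:6](OC)=[CH:3]1` is a neutral ring with double bonds at N2-N8 and C3-C6. C7 is the one ring atom outside these double bonds, and it is drawn with a defined configuration, its four neighbours being N2, C3, the ester carbon and sulfur. The ester and methylsulfonyl groups stay on C7, and the methoxy group stays on C6.

The drawing gives the two ends of the step; the path between them, followed down from the saddle point, gives how far C7-C3 and N8-C6 have come.

At B3LYP-D3(BJ)/def2-SVP in the gas phase: electronic energies, counted from the complex of the two partners; a bond's progress is the share made of its change in Wiberg bond order between the path's two ends. This step's barrier is 25.4 kcal/mol and its reaction energy -47.4 kcal/mol. At the saddle point C7-C3 measures 2.21 Å (bond order 0.31) and N8-C6 measures 2.35 Å (bond order 0.25). There the two forming bonds have come 26% of their way on the mean; in its class, 233 steps computed alike, the median is 27% and eight of ten lie between 23% and 30%: this step lies inside that span. These steps split at their median reaction energy, -44.0 kcal/mol: the more downhill half has its saddle points at a median of 25%, the other half at 28%: in this class the bonds have come less far at the saddle points of the more downhill steps; this step is of the more downhill half. Its class beside two others computed alike, in the order of their median reaction energies; each gives that median and the median of how far the bonds have come at the saddle points: this step's class, 233 steps: -44.0 kcal/mol, 27%; a retro-Diels-Alder loss of an alkene from a bicyclooctadiene to an arene, 43 steps: -10.3 kcal/mol, 50%; a four-electron ring opening of a 1-azetine, 284 steps: -6.2 kcal/mol, 46%. On a next step of this step's class allow for 4 points to either side of the class's median: eight of ten or more of its steps lie within that; less far the more downhill that next step is.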